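`CC(=O)C1(C(C)=O)CC[C:1](=[O+:5][O-:6])CC1`

Two methylene groups sit on C1, and both belong to a six-membered carbon ring; the ring atom three bonds from C1 in either direction carries two acetyl groups. The third substituent on C1 is O5, joined to it by a double bond and bearing a formal positive charge. O5 is bonded in turn to O6, which bears a formal negative charge and has no other neighbour. The step as drawn is `CC(=O)C1(C(C)=O)CC[C:1](=[O+:5][O-:6])CC1>>CC(=O)C1(C(C)=O)CC[C:1]2(CC1)[O:5][O:6]2`. As drawn, from left to right, this step is a closure of a carbonyl oxide to a dioxirane. The terminal oxygen O6 has to reach the carbon that already holds O5: C1-O6 forms. C1-O5 drops to a single bond. The product `CC(=O)C1(C(C)=O)CC[C:1]2(CC1)[O:5][O:6]2` contains a new three-membered ring of C1, O5 and O6 and carries no formal charges. C1 now bears two oxygens and two methylene groups, and it is a spiro atom shared by the three-membered ring and the six-membered ring. The two barriers told here count from the reactant at its lowest located minimum; in this class one molecule passes through the saddle point; all at B3LYP-D3(BJ)/def2-SVP in the gas phase, the geometries and harmonic frequencies too. No vibration is ever at rest; what all of them keep at absolute zero is the zero-point energy, and its change enters the barrier. The correction of -1.1 kcal/mol carries this step's electronic barrier, 26.1 kcal/mol, to the barrier with zero-point energy, 25.0 kcal/mol. A median correction of -0.9 kcal/mol comes from 32 counted steps of the class; the range -1.4 kcal/mol to -0.7 kcal/mol covers four of five; the step told here lies inside that range. An estimate for a further step of the class: its electronic barrier with 0.9 kcal/mol taken off, give or take 0.5 kcal/mol; at least four counted steps in five bear that out. For this step the median correction gives 25.2 kcal/mol, the computed barrier 25.0 kcal/mol: a gap of 0.2 kcal/mol, inside the margin.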